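In `FC(F)(F)[C:5]#[N+:3][O-:9].FC(F)(F)/[N:8]=[CH:2]/c1ccccc1>>FC(F)(F)[C:5]1=[N:3][O:9][C@H:2](c2ccccc2)[N:8]1C(F)(F)F`, the bonds to be made are C5-N8 and O9-C2, and no bond is broken outright. The step drawn here, read from left to right, is a 1,3-dipolar cycloaddition of a nitrile oxide to an imine.

The nitrile oxide offers a chain of three heavy atoms, C5, N3 and O9. C5 is joined to N3 by a triple bond and N3 to O9 by a single bond, with a formal positive charge on N3 and a formal negative charge on O9. Beyond the chain, C5 carries a trifluoromethyl group. The imine has its double bond between N8 and C2. N8 carries a second trifluoromethyl group, and C2 carries a hydrogen and a phenyl ring.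

The ends of the chain meet the ends of the imine double bond: the carbon C5 bonds to the nitrogen N8, and the oxygen O9 bonds to the carbon C2. C5-N3 drops to a double bond, and N8-C2 drops to a single bond. O9-N3 is drawn as a single bond on both sides of the arrow.

What is new in the product is a neutral five-membered ring through C5, N3, O9, C2 and N8, with the formal charges on N3 and O9 gone. C2 is now a stereocentre, drawn with one configuration and bearing hydrogen, phenyl, O9 and N8. The two trifluoromethyl groups now stand on neighbouring ring atoms, C5 and N8.

Counted from the separated molecules: electronic energies, gas phase, geometries from B3LYP-D3(BJ)/def2-SVP throughout. This step's barrier is 14.7 kcal/mol at B3LYP/def2-SVP and 6.3 kcal/mol at B3LYP-D3(BJ)/def2-SVP: it moves by -8.4 kcal/mol. Among the 57 steps of its class computed alike the median move is -7.9 kcal/mol; between -9.2 kcal/mol and -5.7 kcal/mol lie eight of ten: this step lies inside that span. A next step of this class computed alike: its barrier at B3LYP/def2-SVP plus the class's median, give or take 2.2 kcal/mol, is what to expect at B3LYP-D3(BJ)/def2-SVP: it held in eight of ten or more of these steps. For this step the sum is 6.8 kcal/mol and the barrier at B3LYP-D3(BJ)/def2-SVP 6.3 kcal/mol: 0.5 kcal/mol apart, within the allowance; taken as it is, the barrier at B3LYP/def2-SVP misses that at B3LYP-D3(BJ)/def2-SVP by 8.4 kcal/mol; this step is itself among the 57 steps counted.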